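Look first at what sits on the reacting atoms. One partner is `[H]/[N:5]=[C:8]1/CO1`: the carbon C8 belongs to a three-membered ring, it carries the ring oxygen and a ring methylene group, and it is joined to the nitrogen N5 by a double bond. N5 bears one hydrogen. The other partner is `C[O:6][CH2:1][CH3:4]`: the oxygen O6 carries a methyl group on one side and an ethyl group on the other, in which C1 is the methylene carbon next to oxygen and C4 is the methyl end that holds H4. The products are `C[O:6][C:8]1([NH2:5])CO1` and `[CH2:4]=[CH2:1]`.

Which bonds must change? C8-O6 forms and N5-H4 forms. C1-O6 breaks and C4-H4 breaks. C1-C4 rises to a double bond, and C8-N5 drops to a single bond. Count the reacting atoms round, and you find a ring of six atoms at the transition state.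

What would you expect from the structures alone? The forecaster reasoned that O6 would approach C8 at the outset, and that this should put positive character on O6 and weaken the link from O6 to C1. The forecaster thought that H4 is an unactivated alkyl hydrogen, so its bond to C4 should stretch only once the nitrogen has become basic. It expected that bond to be lengthening while the new bond to nitrogen would still be long, so C4-H4 should change before N5-H4. The forecaster pictured the oxygen attack and the carbon-oxygen cleavage as one part of the event, and it expected the hydrogen shift to finish afterwards, so the path should run in two stages. The transition state was expected to be central. The forecaster judged ethers to be poor partners for such a transfer, and it expected the barrier to be high for that reason.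

Now walk the path. Two conventions come with us: by bond order is meant the Wiberg bond order in the IAO basis, and what follows is electronic energy at B3LYP-D3(BJ)/def2-SVP in the gas phase wherever nothing else is named, with each barrier counted from the complex of the two partners.

Where do the four bonds stand near the reactant end? In the calculation, at 23% of the stretch of the path in which the bonds change the electronic energy at B3LYP-D3(BJ)/def2-SVP in the gas phase is 32.9 kcal/mol above the complex of the two partners, with N5-H4 at 1.78 Å (bond order 0.08), C8-O6 at 1.98 Å (0.18), C4-H4 at 1.09 Å (0.86), C1-O6 at 1.51 Å (0.90).

Where is the top? The transition state lies at 56% of the stretch of the path in which the bonds change. The climb comes out as a barrier of 62.9 kcal/mol in electronic energy above the complex of the two partners at B3LYP-D3(BJ)/def2-SVP in the gas phase. Beside it stands a barrier of 67.3 kcal/mol in electronic energy above the complex of the two partners at ωB97M-V/def2-TZVP//B3LYP-D3(BJ)/def2-SVP in the gas phase. As for the height, the blind forecast of 42.0 kcal/mol for the barrier in electronic energy above the complex of the two partners at B3LYP-D3(BJ)/def2-SVP in the gas phase was 20.9 kcal/mol too low. On the place of the saddle point, the blind forecast that the transition state would be central holds: judged by how far the bond changes have come, the transition state is central.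

Next look at the product side, and watch H4 and the two ends of the nascent ethylene. There, at 74% of the stretch of the path in which the bonds change the electronic energy at B3LYP-D3(BJ)/def2-SVP in the gas phase is 44.8 kcal/mol above the complex of the two partners, with N5-H4 at 1.05 Å (bond order 0.78), C8-O6 at 1.60 Å (0.73), C4-H4 at 1.77 Å (0.11), C1-O6 at 1.90 Å (0.24).

Do the two breaking bonds go their own ways? Along the path C4-H4 and C1-O6 change together. The blind forecast that C4-H4 would change before N5-H4 along the path stays open: the calculation does not settle it. That leaves the shape of the path: the forecast that the path would run in two stages does not hold: the path has a single stage.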